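The first reaction is drawn as `[H]/N=[C:7]1\[O:2][C:3](=[O:6])[CH:10]=[CH:16]1>>[O+:6]#[C-:3].[CH:10]#[CH:16].N=[C:7]=[O:2]`, and the second reaction as `C[CH2:5][CH2:8][CH:1]([NH2:17])[NH2:14]>>[NH2+:17]=[C-:1][NH2:14].C[CH:5]=[CH2:8].[H][H]`. How do the barriers of the ring ester with its imine group, falling apart to carbon monoxide, ethyne and isocyanic acid, and of the diamine on a four-carbon chain, shedding molecular hydrogen and propene, stand to each other in electronic energy, and which is the higher in free energy?

The reactant of the first reaction, `[H]/N=[C:7]1/[CH:16]=[CH:10][C:3](=[O:6])[O:2]1`, is a five-membered ring. Its ring atoms run O2, C3, C10, C16, C7 and back to O2. C3 carries the carbonyl oxygen O6, and O2 links C3 to C7, which makes the ring an ester. C7 carries an imine group outside the ring, and the imine nitrogen bears a hydrogen. C10 and C16 are joined by the ring's carbon-carbon double bond, and each of them bears a hydrogen. Three ring bonds break: C10-C3, C7-C16 and C3-O2. C3 leaves with O6 alone. The C3-O6 bond, drawn double in the ring, stands as the triple bond of carbon monoxide at the end, with a formal minus charge on C3 and a formal plus charge on O6. C16-C10, also drawn double in the ring, stands as the triple bond of ethyne at the end. C7-O2 rises to a double bond, and C7 ends between O2 and the imine nitrogen as the middle carbon of isocyanic acid. No atom of the ring gains a new partner, and each hydrogen stays on the atom that carries it in the drawing. In the optimised saddle point of the first reaction, five of the six named atoms form a ring, and a bond that changes lies outside it.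

The reactant of the second reaction, `C[CH2:5][CH2:8][CH:1]([NH2:17])[NH2:14]`, is an open chain with no ring. A methyl group sits on C5, C5 is joined to C8, and C8 is joined to C1. C1 carries two amino groups, through N14 and N17, and the hydrogen H1. H5 is one of the hydrogens on C5. Hydrogens sit on every carbon of the chain and on both nitrogens. Three bonds break here: C1-H1, C5-H5 and C1-C8. One bond forms, H5-H1, and the two hydrogens leave as molecular hydrogen. C8-C5 rises to a double bond, which gives propene with the methyl group on C5. C1-N17 rises to a double bond in the drawing, with a formal minus charge on C1 and a formal plus charge on N17, and N14 keeps its place on C1. What remains of the head of the chain is a diaminocarbene. In the optimised saddle point of the second reaction, five of the seven named atoms form a ring, and a bond that changes lies outside it.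

The two drawings share some features. In both, a carbon that ends with a formal minus charge gives up its bond to a neighbouring carbon, and that carbon ends beside a heteroatom with a formal plus charge. They also part in plain ways. The first reactant holds a ring, a carbonyl group and an imine group, while the second is a saturated open chain with two amino groups. Side by side, in the second reaction a hydrogen is among the atoms whose bonds form or break, in the first reaction none is; both start from one molecule and end as more than one; the two are paired because their electronic barriers lie within 5.0 kcal/mol, their heavy atoms within three, they share no molecule and are not of one class.

Each barrier is counted from the minimum at the reactant end of the path; all stand at ωB97M-V/def2-TZVP on geometries from B3LYP-D3(BJ)/def2-SVP in the gas phase. Zero-point and thermal terms come from a frequency calculation at B3LYP-D3(BJ)/def2-SVP, at 298.15 K. From electronic energy to free energy, the first reaction's barrier in kcal/mol reads 98.6 (electronic energy), 92.0 (zero-point energy added), 93.7 (enthalpy), 89.4 (free energy, harmonic, 1 atm), 90.0 (free energy, low modes after Grimme, 1 M). From electronic energy to free energy, the second reaction's barrier in kcal/mol reads 99.5 (electronic energy), 90.0 (zero-point energy added), 90.9 (enthalpy), 88.8 (free energy, harmonic, 1 atm), 88.9 (free energy, low modes after Grimme, 1 M). A move of the standard state from 1 atm to 1 M changes neither free-energy barrier: one species goes in and one saddle point comes out in each reaction. The low modes' treatment after Grimme moves the first reaction's barrier by +0.6 and the second's by +0.1 kcal/mol in the last step, apart from the standard state.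

In electronic energy the two barriers lie within 1.0 kcal/mol of each other; in free energy (low modes after Grimme, 1 M) the first reaction's is the higher by 1.1 kcal/mol. Zero-point energy changes the first reaction's barrier less the second's by +2.9, the step to enthalpy by +0.8, the step to free energy by -2.2 and the last step by +0.5 kcal/mol: +2.0 kcal/mol in all, from -0.9 kcal/mol in electronic energy to +1.1 kcal/mol in free energy (low modes after Grimme, 1 M); a plus raises the first reaction's barrier against the second's. No other step moves the gap as far as zero-point energy does; in 81 of every 100 pairs of this kind (a hydrogen at the changing bonds in one reaction alone; both from one molecule to more than one) chosen as this one is, computed alike, in which one step leads at all, the same step leads; what zero-point energy gives, the step to free energy takes back in part. Zero-point energy shifts the second reaction's barrier by -9.5 and the first reaction's by -6.6 kcal/mol; the lower of the two steps is the second reaction's.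

The bond C1-H1 breaks at the carbon that bears both amino groups, at the end of the chain opposite the methyl group in the drawing of the second reaction. Counted off the drawings, the first reaction has three bonds to hydrogen at its start and the second twelve. Above 2,500 cm-1 the first reaction has three modes in the reactant and three at the saddle point, the second twelve and ten; in both the first count equals the number of bonds to hydrogen atoms; in the second reaction two bonds to hydrogen break, C1-H1 and C5-H5, and two such modes are missing at the saddle point; in the first reaction none breaks and none is missing. The modes above 2,500 cm-1 move the first reaction's barrier by +0.3 and the second's by -7.9 kcal/mol: the second reaction's part is the lower; all other modes together move the first's by -6.9 and the second's by -1.6 kcal/mol. In this pair, as in 82 of 100 of its kind, the lower zero-point step is that of the reaction with a hydrogen among the atoms whose bonds form or break; here every pair of the kind is counted, whichever step leads, and only the two zero-point steps are compared. The modes above 2,500 cm-1 are the stretches of the bonds to hydrogen; in the second reaction the two bonds to hydrogen that break have no such stretch at the saddle point, and these stretches' zero-point energy comes off the barrier; the modes above 2,500 cm-1 put 8.2 kcal/mol between the two zero-point steps, and all other modes together close 5.3 kcal/mol of that gap again.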